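Question: for the fragmentation `C[N:9]([C:3]#N)[C:7](=O)[OH:8]>>C[N:9]=[C:7]=O.N#[C:3][OH:8]`, how high is the barrier, how long are the breaking bonds at the transition state, and where along the path does that transition state lie?

On seeing the structures, the forecaster pictured a cyano group that would migrate from N9 to the hydroxyl oxygen O8 as the acid skeleton comes apart. The drawn structures fix what must happen. In `C[N:9]([C:3]#N)[C:7](=O)[OH:8]` the nitrogen N9 carries a methyl group, the cyano carbon C3 and the carboxyl carbon C7, and C7 carries the hydroxyl oxygen O8. The products are `C[N:9]=[C:7]=O` and `N#[C:3][OH:8]`. O8-C3 forms, N9-C3 breaks, C7-O8 breaks, and N9-C7 rises to a double bond. The reacting atoms N9, C7, O8 and C3 form a ring of four atoms at the transition state.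

The forecaster reasoned that a shift through so small a ring should be costly, because orbital overlap around it would be poor and the cyano carbon would be forced away from its linear arrangement. The forecaster thought that several features would moderate this cost. It reasoned that N9 could pass smoothly into the cumulated double bond of the isocyanate as the cyano group leaves. It thought that the cyano nitrogen could take up negative charge and that this would ease the shift. The forecaster expected the transition state to sit in the middle of the path, and it expected both breaking bonds to be stretched beyond their ordinary single-bond lengths there.

Now the computed geometry, beginning with the bond between nitrogen and the cyano carbon. The optimised reactant has N9-C3 at 1.34 Å at the reactant end of the path, and the saddle point has N9-C3 at 1.52 Å at the transition state. The forecast of 1.80 Å for N9-C3 was 0.28 Å too long.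

The other breaking bond joins the carboxyl carbon to the hydroxyl oxygen. The calculation finds C7-O8 at 1.34 Å at the reactant end of the path, and then C7-O8 at 1.88 Å at the transition state. For this length, the forecast of 1.85 Å for C7-O8 was 0.03 Å too short, which counts as a hit. The new bond stands with O8-C3 at 1.52 Å, against O8-C3 at 1.28 Å at the product end of the path.

The energy comes next, and a convention is needed for it: unless something else is named, an energy here is an electronic energy at ωB97M-V/def2-TZVP on geometries from B3LYP-D3(BJ)/def2-SVP in the gas phase, and a barrier is counted from the minimum at the reactant end of the path. The climb to the four-atom ring comes out as a 71.8 kcal/mol barrier in electronic energy above the minimum at the reactant end of the path at ωB97M-V/def2-TZVP//B3LYP-D3(BJ)/def2-SVP in the gas phase. The blind forecast of 42.0 kcal/mol for the barrier in electronic energy above the minimum at the reactant end of the path at ωB97M-V/def2-TZVP//B3LYP-D3(BJ)/def2-SVP in the gas phase was 29.8 kcal/mol too low.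

What remains is the place of the transition state on the path, which is read from the bond orders; by bond order is meant the Wiberg bond order in the IAO basis, by charge the IAO charge, at B3LYP-D3(BJ)/def2-SVP. Among the breaking bonds, C7-O8 has covered 67% of the way to its product bond order at the transition state, and N9-C3 has covered 35% of the way to its product bond order. For the forming bond, O8-C3 has covered 57% of the way to its product bond order. Over the set, the three forming and breaking bonds have made 53% of their change in bond order on average. On the question of position, the blind forecast that the transition state would be central holds: the transition state is central.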